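On seeing the structures, the forecaster pictured a cyclic group transfer in which an alkynyl carbon and a hydroxyl proton would move across the same array of atoms. The drawn reaction is `C#[C:7][CH:5](C)[OH:2].O=[C:1]=[O:8]>>C[CH:5]=[O:2].C#[C:7][C:1](=O)[OH:8]`. Partner A is `C#[C:7][CH:5](C)[OH:2]`, which bears O2, C5, C7 and H2, and partner B is `O=[C:1]=[O:8]`, which bears C1 and O8. Read off the structures, C1-C7 forms and O8-H2 forms, while C5-C7 breaks and O2-H2 breaks. C5-O2 rises to a double bond, giving the carbonyl group of `CC=O`, and C1-O8 drops to a single bond in the acid group of `C#CC(=O)O`. The reacting atoms form a ring of six atoms at the transition state.

The forecaster reasoned that the linear partner would have to bend before its central carbon could accept a new bond. It reasoned that the alkynyl carbon should be a poor nucleophile, and that it would be tied to the carbinol carbon by a strong single bond. Cleavage of that bond was expected to be the costly part. The forecaster thought that the return from the two new bonds would arrive only once the ring had closed. The methyl group and the alkynyl group were expected to help somewhat, but the forecaster judged that neither would make the process easy. The forecaster concluded that the barrier should be high. It assumed that the two ends of the path would lie close in energy, so the transition state was expected to be central. The new carbon-carbon bond should then be partly made at the saddle point, longer than a full single bond. The proton was expected to be about midway between its two oxygen atoms, since the forecaster thought that proton motion would accompany the heavy-atom reorganisation.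

Geometry comes ahead of energy. In the optimised saddle point the new carbon-carbon contact appears as C1-C7 at 1.66 Å at the transition state. The forecast of 2.05 Å for C1-C7 came out 0.39 Å too long. The proton is found with O8-H2 at 1.38 Å and O2-H2 at 1.07 Å. That puts it nearer to O2 than the roughly midway position that the forecaster expected. For the new bond to oxygen, the forecast of 1.25 Å for O8-H2 came out 0.13 Å too short, which counts as a hit. The carbon-carbon bond that opens is found as C5-C7 at 1.90 Å.

How far each bond has changed is the next question; the charges are IAO charges and the bond orders are of Wiberg's kind, in the IAO basis, at B3LYP-D3(BJ)/def2-SVP. On the carbon side, C1-C7 has covered 71% of the way to its product bond order at the transition state, and C5-C7 has covered 52% of the way to its product bond order. On the proton side, O8-H2 has covered 36% of the way to its product bond order, and O2-H2 has covered 37% of the way to its product bond order. On average the four forming and breaking bonds stand at 49% of their change in bond order. Regarding the place of the saddle point on the path, the blind forecast that the transition state would be central holds: the transition state is central. Along the path the bonds change in one stage, and along the path C1-C7 changes before O8-H2. Charge moves between the molecules as well: partner A has given up 0.35 e of charge at the transition state.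

The height of the saddle point remains. As a convention, energies are given in electronic energy at ωB97M-V/def2-TZVP//B3LYP-D3(BJ)/def2-SVP in the gas phase, unless something else is named, and a barrier is counted from the complex of the two partners. Bringing each molecule into shape has its price: the electronic distortion energy of partner A at B3LYP-D3(BJ)/def2-SVP in the gas phase, 54.5 kcal/mol, is larger than that of partner B, 41.0 kcal/mol. Set against this is an electronic interaction energy of -49.1 kcal/mol between the two distorted partners at the transition state at B3LYP-D3(BJ)/def2-SVP in the gas phase. The two ends of the path are separated by a reaction energy of 21.0 kcal/mol in electronic energy between the minima at the two ends of the path at ωB97M-V/def2-TZVP//B3LYP-D3(BJ)/def2-SVP in the gas phase. At this level, the two ends lie further apart in energy than the forecaster assumed. The climb itself comes out as a 60.5 kcal/mol barrier in electronic energy above the complex of the two partners at ωB97M-V/def2-TZVP//B3LYP-D3(BJ)/def2-SVP in the gas phase. The blind forecast of 38.0 kcal/mol for the barrier in electronic energy above the complex of the two partners at ωB97M-V/def2-TZVP//B3LYP-D3(BJ)/def2-SVP in the gas phase came out 22.5 kcal/mol too low.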